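In `C/[C:5]([C:3](=[O:4])[NH2:2])=[CH:1]/O>>C[C:5](=[C:3]=[O:4])[C@H:1](O)[NH2:2]` the bond to be made is N2-C1 and the bond to be broken is C3-N2. The steps of its class are taken from two public data sets and computed anew: those in which the same pattern of bonds between the same elements forms, breaks and changes in order.

What is the starting molecule? It is an open-chain primary amide with no ring. The amide carbon C3 carries the carbonyl oxygen O4 and the amino nitrogen N2, and it is bonded to C5. C5 is one end of a carbon-carbon double bond and also bears a methyl group. The other end of that double bond, C1, bears a hydroxyl group and one hydrogen. The double bond and its hydroxyl group make up an enol.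

Which bonds change along the way? N2 leaves C3 and attaches to C1, keeping its two hydrogens: C3-N2 breaks and N2-C1 forms. C5-C1 drops to a single bond, and C3-C5 rises to a double bond. C3-O4 is drawn as a double bond on both sides of the arrow. The bonds to the methyl group and to the hydroxyl group stay as drawn, and no hydrogen changes its atom. One molecule goes in and one comes out, and neither carries a formal charge on any atom.

What is new in the product? It is a ketene: C3 now bears only C5 and O4, with a double bond to each. C1 is now a saturated carbon bearing the hydroxyl group, the amino group, one hydrogen and C5, and it is drawn as a stereocentre of defined configuration.

What shape do the reacting atoms take at the saddle point? Four of the five labelled atoms form a ring there: C1, N2, C3 and C5. The fifth, O4, stands outside it, and with it the bond C3-O4.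

Both barriers are electronic energies in the gas phase, counted from the minimum at the reactant end of the path, on geometries from B3LYP-D3(BJ)/def2-SVP. Between M06-2X/def2-TZVP and ωB97M-V/def2-TZVP this step's barrier moves by -2.3 kcal/mol: from 62.3 kcal/mol to 60.0 kcal/mol. Over 181 steps of the class, computed alike, that change has a median of -1.5 kcal/mol; its middle eight tenths run from -2.2 kcal/mol to -0.9 kcal/mol: this step lies under the lower end of that span. A next step of this class computed alike: its barrier at M06-2X/def2-TZVP plus the class's median, give or take 0.7 kcal/mol, is what to expect at ωB97M-V/def2-TZVP: it held in eight of ten or more of these steps. For this step the sum did not come within the allowance: 60.8 kcal/mol, 0.8 kcal/mol from its barrier at ωB97M-V/def2-TZVP; without the median added the miss is 2.3 kcal/mol; this step is one of the 181 steps counted.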